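`C[Si](C)(C)/[CH:5]=[CH:2]/[CH2:3][B:1](Cl)Cl>>C[Si](C)(C)[C@H:5]([CH:2]=[CH2:3])[B:1](Cl)Cl`

`C/[CH:5]=[CH:2]/[CH2:3][B:1](Cl)Cl>>C[C@@H:5]([CH:2]=[CH2:3])[B:1](Cl)Cl`

Taken from left to right as drawn, the one reaction is a 1,3-borotropic shift of an allylboron compound and so is the other.

One group separates the two reactions: at C5, the trimethylsilyl member carries a trimethylsilyl group and the methyl member a methyl group. On the left-hand side of each reaction stands an allylboron compound: B1, bearing two chlorine atoms, is bonded to the methylene carbon C3; C3 is bonded to C2, and C2 is joined by a double bond to C5, which bears the varied group and one hydrogen. On the right-hand side stands an isomer with B1 on C5, and C2 and C3 form a terminal vinyl group. In both reactions B1-C5 is the new bond and B1-C3 is lost. C3-C2 rises to a double bond, and C2-C5 drops to a single bond. The varied group stands on C5 on both sides, an atom whose bonds change: on the left-hand side this is a carbon of the double bond, and on the right-hand side it is the carbon that holds B1 and is bonded to the vinyl carbon C2.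

Reactants and products keep the structures optimised at B3LYP-D3(BJ)/def2-SVP, where their harmonic frequencies are computed as well; what is compared throughout is the reaction energy at B3LYP-D3(BJ)/def2-SVP in the gas phase; which member has the lower, that is the more negative, reaction energy is said only for differences above 1.0 kcal/mol; for both members the reaction energy is taken between the reactant and the product, each at its lowest located minimum, right-hand side less left-hand side; in the zero-point-corrected energy each molecule's electronic energy is raised by the zero-point energy of its harmonic vibrations.

For the reaction energy in electronic energy the calculation returns -5.6 kcal/mol for the trimethylsilyl member and 3.2 kcal/mol for the methyl member: the trimethylsilyl member is lower in reaction energy by 8.8 kcal/mol.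

In the zero-point-corrected energy, -5.4 kcal/mol is computed as the reaction energy of the trimethylsilyl member, 3.3 kcal/mol as that of the methyl member: a difference of 8.7 kcal/mol, and the trimethylsilyl member lies lower.

On paper, the methyl member's reaction forwards and the trimethylsilyl member's backwards add up to an exchange, whose energy is the methyl member's reaction energy less the trimethylsilyl member's.

As the kind of energy changes, the trimethylsilyl member's reaction energy shifts by +0.2 kcal/mol, the methyl member's by +0.1 kcal/mol; the difference was +8.8 kcal/mol and becomes +8.7 kcal/mol: a change of 0.1 kcal/mol.

Within the class (88 counted pairs from 89 reactions), by size, reaction energies shift by 0.2 kcal/mol in the median and differences change by 0.4 kcal/mol; eight in ten differences change by no more than 0.6 kcal/mol; for the 69 pairs that can be ranked in electronic energy, the ranking in the zero-point-corrected energy is the same in 69, reversed in none and too close to call in none; that count includes this pair.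

If the pair is a new one of this class, no correction is applied: the difference in electronic energy is taken over in the zero-point-corrected energy, and eight times out of ten that misses by 0.6 kcal/mol or less; the lower member stays the lower in 69 of 69 pairs that can be ranked; for a single reaction energy the median shift, 0.2 kcal/mol, is not above the 0.4 kcal/mol by which a difference changes; what is measured is the change of the kind of energy, not the error of the harmonic treatment.

Held against that rule, this pair's difference changes by 0.1 kcal/mol, within the rule's 0.6 kcal/mol; the ranking is the same both times: the trimethylsilyl member lies lower in electronic energy and in the zero-point-corrected energy.

How often such an estimate holds was counted on some computed cases of the class; for further cases it may hold less often.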